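`O=c1o[cH:1][cH:6][cH:5][c:9]1F.Br[C:3]#[CH:2]>>O=C1O[C@@H:1]2[CH:6]=[CH:5][C@@:9]1(F)[CH:2]=[C:3]2Br`

`O=c1o[cH:1][cH:6][cH:5][c:9]1F.[CH:2]#[CH:3]>>O=C1O[C@H:1]2[CH:6]=[CH:5][C@:9]1(F)[CH:2]=[CH:3]2`

The pair shown is made of two reactions of a single class: from left to right as drawn, a Diels-Alder reaction of a 2-pyrone with an alkyne each time.

Both the bromo member and the hydrogen member start from one and the same pyrone, a six-membered ring with a carbonyl carbon, a ring oxygen, and fluorine on C9; C1 is the ring carbon bound to that oxygen. On the left-hand side this pyrone stands beside a two-carbon alkyne, C2 and C3 joined by a triple bond, with a hydrogen on C2. On the right-hand side of each reaction there is one molecule, a bridged bicyclic compound in which C2 and C3 span the gap between C9 and C1. Two bonds form, the same in both members: C9-C2 and C1-C3. No bond breaks outright. Within the old ring, C5-C6 rises to a double bond, while C9-C5 and C6-C1 drop to single bonds. C2-C3 drops from a triple to a double bond. The one group that is changed stands on C3: bromine in the bromo member, hydrogen in the hydrogen member. C3 is itself an atom whose bonds change, so the group sits directly on a reacting atom: on the left-hand side at one end of the triple bond, on the right-hand side on a carbon double-bonded to C2 and singly bonded to C1.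

Either member's reaction energy is a difference between the separate, relaxed molecules of the two sides: right-hand side less left-hand side; two reaction energies within 1.0 kcal/mol of each other are too close to call; otherwise the more negative one is named as the lower; only the medium changes; the reaction energies stay electronic and at B3LYP-D3(BJ)/def2-SVP; reactants and products keep their gas-phase structures, and the solvent model is applied to these in a single-point calculation. Taken in the gas phase, the reaction energy is -42.7 kcal/mol in the bromo member's case and -38.7 kcal/mol in the hydrogen member's; the difference comes to 4.0 kcal/mol, and the lower value belongs to the bromo member. In a conductor-like polarizable continuum model of acetonitrile, -41.1 kcal/mol is computed as the reaction energy of the bromo member, -36.7 kcal/mol as that of the hydrogen member: a difference of 4.4 kcal/mol, and the bromo member lies lower. The difference, the hydrogen member's reaction energy less the bromo member's, is itself a reaction energy: that of a formal exchange, the hydrogen member's reaction run forwards and the bromo member's run backwards. The shifts from the gas phase to the conductor-like model of acetonitrile are +1.6 kcal/mol (the bromo member) and +2.0 kcal/mol (the hydrogen member): the difference goes from +4.0 kcal/mol to +4.4 kcal/mol, a change of 0.4 kcal/mol. From 315 reactions of this class 533 pairs were formed and counted: a reaction energy shifts by 2.0 kcal/mol in the median, a difference by 0.5 kcal/mol (sizes only); eight in ten differences change by 0.9 kcal/mol at most; of 414 pairs with a lower member in the gas phase, that member is still the lower in the conductor-like model of acetonitrile in 383, the other one in none, and the call is too close in 31; this pair is part of that count. If a further pair from the class is to be judged, the difference in the gas phase serves as the estimate in the conductor-like model of acetonitrile, to within 0.9 kcal/mol eight times out of ten; in 383 of the 414 ranked pairs the lower member stays the same; single reaction energies are shifted at least twice as much, 2.0 kcal/mol against 0.5 kcal/mol in the median; what is measured is the change of medium, not the error of the continuum model. This pair: a change of 0.4 kcal/mol in the difference, within the 0.9 kcal/mol that covers eight pairs in ten; the bromo member stays the lower member, in the gas phase and in the conductor-like model of acetonitrile.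

How often such an estimate holds was counted on some computed cases of the class; for further cases it may hold less often.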